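Question: for the step `CS(=O)(=O)[N:1]=[N+:8]=[N-:6].C/[CH:4]=[CH:9]/CO>>CS(=O)(=O)[N:1]1[N:8]=[N:6][C@H:4](C)[C@H:9]1CO`, how far does the barrier differ from one level of theory to another?

Two bonds have to be made, N1-C9 and N6-C4, and none has to be broken outright as drawn. C9-C4 drops to a single bond, and N1-N8 drops to a single bond. The two ends of the azide chain are N1, which carries the sulfonyl group, and N6, with N8 standing between them. Of the two alkene carbons, C9 carries the hydroxymethyl group and C4 the methyl group. N1 bonds to C9 and N6 bonds to C4, so a five-membered ring closes, with N1, N8, N6, C4 and C9 as its members. As drawn, from left to right, this step is a 1,3-dipolar cycloaddition of an azide to an alkene.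

At the saddle point the reacting atoms form a ring of five atoms. That saddle point and the minima on both sides were optimised at B3LYP-D3(BJ)/def2-SVP, and each other level is a single point on those structures. What does moving from the geometry's own level to each single point do to the barrier? How high is the barrier at each level, and what reaction energy comes with it?

In what follows, unless something else is named, an energy here is an electronic energy at B3LYP-D3(BJ)/def2-SVP in the gas phase and a barrier is counted from the separated molecules. The first single point keeps the basis set of the geometry's own level. The calculation answers for this level: with B3LYP-D3(BJ)/def2-SVP as the reference, B3LYP/def2-SVP//B3LYP-D3(BJ)/def2-SVP gives a barrier, counted from the separated molecules, that is 8.9 kcal/mol higher, in electronic energy in the gas phase. The second single point has another functional and another basis set. For this one, with B3LYP-D3(BJ)/def2-SVP as the reference, M06-2X/6-311+G(d,p)//B3LYP-D3(BJ)/def2-SVP gives a barrier, counted from the separated molecules, that is 6.9 kcal/mol higher, in electronic energy in the gas phase.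

Now the heights themselves, in the order of the levels taken so far. Keeping the structures of the saddle point and of the minima on both sides as B3LYP-D3(BJ)/def2-SVP gave them, the barrier in electronic energy above the separated molecules in the gas phase is 7.1 kcal/mol at B3LYP-D3(BJ)/def2-SVP, 16.0 kcal/mol at B3LYP/def2-SVP and 14.0 kcal/mol at M06-2X/6-311+G(d,p).

The remaining question concerns the whole step, from the separate azide and alkene to the ring. The geometry's own level yields a reaction energy of -35.5 kcal/mol at B3LYP-D3(BJ)/def2-SVP in the gas phase, in electronic energy, between the separate, relaxed molecules of the two sides. The first single point comes to a reaction energy of -25.9 kcal/mol at B3LYP/def2-SVP//B3LYP-D3(BJ)/def2-SVP in the gas phase, in electronic energy, between the separate, relaxed molecules of the two sides. The second single point gives a reaction energy of -39.6 kcal/mol at M06-2X/6-311+G(d,p)//B3LYP-D3(BJ)/def2-SVP in the gas phase, in electronic energy, between the separate, relaxed molecules of the two sides.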